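`C/[CH:2]=[C:9](/C)[C:1](=[O:5])[NH:4]O`

The bond N4-C2 has to be made and the bond N4-C1 has to be broken in the step `C/[CH:2]=[C:9](/C)[C:1](=[O:5])[NH:4]O>>C[CH:2]([C:9](C)=[C:1]=[O:5])[NH:4]O`. Steps of two public data sets, computed anew, with the same pattern of forming, breaking and order-changing bonds between the same elements make up its class. The reactant is a hydroxamic acid built on an unsaturated chain of carbon atoms. Its carbonyl carbon C1 bears three neighbours: O5 through a double bond, N4 and C9. N4 carries one hydrogen and a hydroxyl group. C9 carries a methyl group and is joined by a double bond to C2, and C2 carries a methyl group and one hydrogen. As drawn, the two methyl groups stand trans across that double bond. C1 and C9 lie between N4 and C2, so the nitrogen passes from one end of a chain of three carbon atoms to the other end. N4 keeps its hydrogen and its hydroxyl group throughout, and no hydrogen atom changes its place anywhere in the molecule. N4-C2 forms and N4-C1 breaks in the same step. C9-C2 drops to a single bond, and C1-C9 rises to a double bond. The product is a ketene, with C9, C1 and O5 as its cumulated chain. C1 now bears two neighbours, C9 and O5, and C9 bears a methyl group and C2. C2 is now a saturated carbon with four different substituents: a hydrogen, a methyl group, the hydroxyamino nitrogen N4 and C9. At the saddle point, four of the five labelled atoms form a ring, and the bond C1-O5, which is drawn double on both sides and changes only in its computed order, lies outside it.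

Both barriers are electronic energies in the gas phase, counted from the minimum at the reactant end of the path, on geometries from B3LYP-D3(BJ)/def2-SVP. From B3LYP/def2-SVP to B3LYP-D3(BJ)/def2-SVP this step's barrier goes from 51.2 kcal/mol to 51.1 kcal/mol: by -0.1 kcal/mol. In its class, 181 steps computed alike, the same change comes to -0.4 kcal/mol in the median and to between -1.1 kcal/mol and +0.1 kcal/mol in eight of ten: this step lies inside that span. A small median move, -0.4 kcal/mol: what counts on a next step of this class computed alike is the allowance, 0.7 kcal/mol around the barrier at B3LYP/def2-SVP with the median added: it held in eight of ten or more of these steps. For this step the sum is 50.8 kcal/mol and the barrier at B3LYP-D3(BJ)/def2-SVP 51.1 kcal/mol: 0.3 kcal/mol apart, within the allowance; without the median added the miss is 0.1 kcal/mol; this step is itself among the 181 steps counted.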